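Student: How close does a forecast from the drawn structures come for the step `c1(-c2cnccc2)cc(-c2cc(N(C)C(C3CC3)=O)c[n:2]c2)sc1.O=C([CH2:4][Cl:8])NC>>c1c(cccn1)-c1csc(-c2c[n+:2](cc(N(C(=O)C3CC3)C)c2)[CH2:4]C(NC)=O)c1.[Cl-:8]`?

Tutor: The forecaster saw only the structures, the bonds that change, the level, the medium and what was asked; it saw no number of the calculation. So let us read the drawing as it did. N2 is the ring nitrogen of the substrate, and C4 is the methylene carbon of the chloroacetamide, the carbon that carries Cl8. The ring of N2 carries a thiophene ring, which in turn carries a further pyridine ring. The ring of N2 also carries the nitrogen of a tertiary amide. N2-C4 forms and C4-Cl8 breaks, so the product side shows a pyridinium cation, with the formal positive charge on N2, beside a chloride ion.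

The step is a substitution of halide by the ring nitrogen of a pyridine-type ring.

The forecaster reasoned that two neutral partners give a cation and an anion here. It thought only the attraction inside the departing ion pair could pay for that separation. The forecaster reasoned that the carbonyl beside C4 should make that carbon a better electrophile. The forecaster expected the amide hydrogen to stay close to the departing chlorine and to ease its leaving. On the ring side, the amide-bearing substituent was expected to withdraw mildly. The thienyl and pyridyl system was expected to spread the developing positive charge, a mistaken premise as far as resonance goes, since that system is attached meta to N2. The forecaster concluded that N2 should be about as nucleophilic as ordinary pyridine. It assumed that contacts between the two partners must partly loosen as they line up, at some cost. The forecaster pictured the transition state with the carbon-chlorine bond stretched from normal and the forming N2-C4 bond longer than in the product.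

Now to the calculation. The neural network potential OrbMol v2 gave both energies and geometries. The scale is gas-phase free energy (298 K, 1 atm, low modes after Grimme), from the two partners' complex, unless said otherwise.

Begin with the height: the computation gives a 36.8 kcal/mol barrier for this step. The blind guess of 25.0 kcal/mol for the barrier turned out 11.8 kcal/mol too low. The path began from a single initial conformer.

Next come the two changing bonds. GFN2-xTB provided both the charges and the Wiberg bond orders. The saddle point carries an N2-C4 bond order of 0.40 in the transition state and a C4-Cl8 bond order of 0.47.

Take the new bond, where the optimised structures have an N2-C4 separation of 1.48 Å at the path's end and N2-C4 measuring 1.94 Å in the transition structure. The forecast of 1.99 Å for N2-C4 lay 0.05 Å too long.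

For the bond that breaks, the optimised structures have C4-Cl8 of length 1.79 Å in the path's first minimum and C4-Cl8 measuring 2.34 Å in the transition state. The guess of 2.32 Å for C4-Cl8 was 0.02 Å too short. The potential imitates ωB97M-V/def2-TZVPD.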